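Notes for later, starting from the drawing: `CC[C:9](=O)[N:7](C)/[CH:3]=[N:2]/c1ccncc1>>CC[C:9](=O)[N:2](c1ccncc1)/[CH:3]=[N:7]/C`. On the left, N7 carries three groups: a propanoyl group with C9 as its carbonyl carbon, a methyl group, and C3, a carbon with one hydrogen. C3 is double-bonded to N2, and N2 carries a pyridine ring through one of its ring carbons. On the right, the propanoyl group is bonded to N2 through C9, and N2 also holds the pyridine ring and C3. C3 is now double-bonded to N7, which keeps its methyl group. The step drawn here, read from left to right, is a 1,3-shift of an acyl group between the two nitrogens of an amidine.

Reading the two sides against each other: C9-N2 forms and C9-N7 breaks. N7-C3 rises to a double bond, and C3-N2 drops to a single bond. C9 keeps its oxygen and its ethyl group on both sides.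

The saddle point and the minima on both sides were optimised at B3LYP-D3(BJ)/def2-SVP, and every other level here is a single point on those geometries. How high is this saddle point at the level of the geometry? What do the single points give on the same structures? How far apart do the values lie?

Here the level is B3LYP-D3(BJ)/def2-SVP in the gas phase, energies are told in electronic energy and a barrier is measured from the reactant at its lowest located minimum, save where something else is named. For this step the calculation finds a 38.5 kcal/mol barrier in electronic energy above the reactant at its lowest located minimum at B3LYP-D3(BJ)/def2-SVP in the gas phase.

Now the single points, taken by name. The one that shares its name with the level of the geometry gives a 39.4 kcal/mol barrier in electronic energy above the reactant at its lowest located minimum at B3LYP/def2-SVP//B3LYP-D3(BJ)/def2-SVP in the gas phase. Next in line stands a 42.2 kcal/mol barrier in electronic energy above the reactant at its lowest located minimum at M06-2X/6-31G(d)//B3LYP-D3(BJ)/def2-SVP in the gas phase. The last of the three brings a 39.4 kcal/mol barrier in electronic energy above the reactant at its lowest located minimum at ωB97X-D/6-311+G(d,p)//B3LYP-D3(BJ)/def2-SVP in the gas phase.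

What separates the two end structures, the propanoyl group on one nitrogen and then on the other? The optimised minima have a reaction energy that comes to 7.1 kcal/mol in electronic energy between the reactant and the product, each at its lowest located minimum at B3LYP-D3(BJ)/def2-SVP in the gas phase. The first single point gives a reaction energy that comes to 8.6 kcal/mol in electronic energy between the reactant and the product, each at its lowest located minimum at B3LYP/def2-SVP//B3LYP-D3(BJ)/def2-SVP in the gas phase. The second gives a reaction energy that comes to 6.9 kcal/mol in electronic energy between the reactant and the product, each at its lowest located minimum at M06-2X/6-31G(d)//B3LYP-D3(BJ)/def2-SVP in the gas phase. The third gives a reaction energy that comes to 6.1 kcal/mol in electronic energy between the reactant and the product, each at its lowest located minimum at ωB97X-D/6-311+G(d,p)//B3LYP-D3(BJ)/def2-SVP in the gas phase.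

Back to the saddle point, for the last question: how far does each single point lie from the barrier at the level of the geometry? Start with the shared name: in electronic energy in the gas phase, the change from B3LYP-D3(BJ)/def2-SVP to B3LYP/def2-SVP//B3LYP-D3(BJ)/def2-SVP moves the barrier, counted from the reactant at its lowest located minimum, by 0.9 kcal/mol: the two values count as about the same. Next, in electronic energy in the gas phase, the change from B3LYP-D3(BJ)/def2-SVP to M06-2X/6-31G(d)//B3LYP-D3(BJ)/def2-SVP raises the barrier, counted from the reactant at its lowest located minimum, by 3.7 kcal/mol. And for the third single point, in electronic energy in the gas phase, the change from B3LYP-D3(BJ)/def2-SVP to ωB97X-D/6-311+G(d,p)//B3LYP-D3(BJ)/def2-SVP moves the barrier, counted from the reactant at its lowest located minimum, by 0.9 kcal/mol: the two values count as about the same.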